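A: Here is the step as drawn: `C[C:1]1([CH2:6][NH2:8])CC1NN>>[NH2+:8]=[CH-:6].C[CH:1]1CC1NN`. C1 is a cyclopropane carbon with a methyl group and the aminomethyl carbon C6 on it, and a neighbouring ring carbon bears the hydrazinyl group.

B: And what sits on C6?

A: Two hydrogens, H6 among them, and the amino nitrogen N8.

B: Which bonds have to change?

A: C1-C6 breaks and C6-H6 breaks, while C1-H6 forms. C6-N8 rises to a double bond in the small fragment, which is drawn with a formal positive charge on N8 and a formal negative charge on C6. The other product keeps the cyclopropane ring with its methyl and hydrazinyl groups, and C1 now carries the former H6.

B: So H6 passes from C6 to C1 in the same step. What shape does the saddle point have?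

A: There, three of the four atoms C1, H6, C6 and N8 form a ring, and a bond that changes lies outside it. The saddle point and the minima on both sides were optimised at B3LYP-D3(BJ)/def2-SVP. Every other level here is a single point on those geometries.

B: Then two questions are open. How high is the barrier, and how far does the number differ from level to level?

A: For the energies, the level is B3LYP-D3(BJ)/def2-SVP in the gas phase and the energies are given in electronic energy, unless something else is named; a barrier is counted from the minimum at the reactant end of the path. On this path the calculation gives a 73.9 kcal/mol barrier in electronic energy above the minimum at the reactant end of the path at B3LYP-D3(BJ)/def2-SVP in the gas phase.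

B: What do the two single points give for the barrier?

A: The first yields an 81.5 kcal/mol barrier in electronic energy above the minimum at the reactant end of the path at M06-2X/def2-TZVP//B3LYP-D3(BJ)/def2-SVP in the gas phase. The second yields an 81.5 kcal/mol barrier in electronic energy above the minimum at the reactant end of the path at ωB97M-V/def2-TZVP//B3LYP-D3(BJ)/def2-SVP in the gas phase.

B: Now the two ends of the path. What separates them?

A: The step carries a reaction energy of 47.5 kcal/mol in electronic energy between the minima at the two ends of the path at B3LYP-D3(BJ)/def2-SVP in the gas phase. The first single point returns a reaction energy of 49.2 kcal/mol in electronic energy between the minima at the two ends of the path at M06-2X/def2-TZVP//B3LYP-D3(BJ)/def2-SVP in the gas phase. The second returns a reaction energy of 47.4 kcal/mol in electronic energy between the minima at the two ends of the path at ωB97M-V/def2-TZVP//B3LYP-D3(BJ)/def2-SVP in the gas phase.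

B: Back to the barrier. How large is the shift against the level of the geometry, taking the first single point?

A: Going from B3LYP-D3(BJ)/def2-SVP to M06-2X/def2-TZVP//B3LYP-D3(BJ)/def2-SVP, in electronic energy in the gas phase, raises the barrier, counted from the minimum at the reactant end of the path, by 7.6 kcal/mol.

B: And the second?

A: Going from B3LYP-D3(BJ)/def2-SVP to ωB97M-V/def2-TZVP//B3LYP-D3(BJ)/def2-SVP, in electronic energy in the gas phase, raises the barrier, counted from the minimum at the reactant end of the path, by 7.6 kcal/mol.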